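`F[C:5]1=[CH:6][CH2:7][CH2:4][CH:3]=[CH:8]1.CN1C(=O)[CH:2]=[CH:9]C1=O`

Fluorine sits on C5 of a ring of six carbons, and C5 is a doubly bonded carbon with C6 and C8 as its neighbours. Two adjacent methylene carbons complete the ring: C7, next to C6, carries the named hydrogen H7, and C4, next to C3, carries H4. In the second partner, each carbon of the double bond C2-C9 is joined to a carbonyl group, and the two carbonyl groups are tied together through a nitrogen that bears a methyl group. The reaction as drawn is `F[C:5]1=[CH:6][CH2:7][CH2:4][CH:3]=[CH:8]1.CN1C(=O)[CH:2]=[CH:9]C1=O>>F[c:5]1[cH:6][cH:7][cH:4][cH:3][cH:8]1.CN1C(=O)[CH2:2][CH2:9]C1=O`. The step drawn here, read from left to right, is a transfer of two hydrogens from a dihydroarene to an alkene, drawn as one step.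

Across the arrow, H7 passes from C7 to C2 and H4 passes from C4 to C9. The bonds H7-C7 and C4-H4 break, H7-C2 and H4-C9 form, and C2-C9 drops to a single bond. The ring of six carbons ends as a benzene ring with fluorine still on C5.

How high does the saddle point of this transfer lie? From which zero is that height read? And how far does the number move when the geometries stay fixed and the energy method changes?

A barrier needs a stated convention. Barriers are counted from the separated molecules; unless something else is named they are given in electronic energy, in the gas phase, at ωB97M-V/def2-TZVP//B3LYP-D3(BJ)/def2-SVP. The calculation assigns the transfer a barrier in electronic energy above the separated molecules at ωB97M-V/def2-TZVP//B3LYP-D3(BJ)/def2-SVP in the gas phase that comes to 26.8 kcal/mol.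

Read from the complex, the same saddle point carries a barrier in electronic energy above the complex of the two partners at ωB97M-V/def2-TZVP//B3LYP-D3(BJ)/def2-SVP in the gas phase that comes to 33.4 kcal/mol.

The distance between the two zeros can also be stated on the level of the geometry optimisation. Counted from the complex of the two partners the barrier in electronic energy at B3LYP-D3(BJ)/def2-SVP in the gas phase is 9.9 kcal/mol higher than counted from the separated molecules. The depth of the complex is no sharp number here: in a double-zeta basis close partners borrow each other's basis functions, and that lowers both the complex and the transition state by a few kcal/mol against the separated molecules.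

The next open point is the energy method. The structures stay as optimised, while the functional and the basis set change. On the geometries optimised at B3LYP-D3(BJ)/def2-SVP, the saddle point's and those of the minima on both sides, the barrier in electronic energy above the separated molecules in the gas phase comes to 14.8 kcal/mol at B3LYP-D3(BJ)/def2-SVP, 11.7 kcal/mol at PBE0-D3(BJ)/def2-SVP, 16.2 kcal/mol at PBE0-D3(BJ)/def2-TZVP, 22.8 kcal/mol at ωB97X-D/6-311+G(d,p) and 26.8 kcal/mol at ωB97M-V/def2-TZVP.

Each of these values can be set against the one from the level of the geometries. The comparison begins with a change of functional alone. Set against B3LYP-D3(BJ)/def2-SVP, PBE0-D3(BJ)/def2-SVP//B3LYP-D3(BJ)/def2-SVP lowers the barrier, counted from the separated molecules, by 3.1 kcal/mol, both in electronic energy in the gas phase.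

The same functional in a triple-zeta basis comes next. Set against B3LYP-D3(BJ)/def2-SVP, PBE0-D3(BJ)/def2-TZVP//B3LYP-D3(BJ)/def2-SVP raises the barrier, counted from the separated molecules, by 1.3 kcal/mol, both in electronic energy in the gas phase.

The remaining comparison changes functional and basis set at once. Set against B3LYP-D3(BJ)/def2-SVP, ωB97X-D/6-311+G(d,p)//B3LYP-D3(BJ)/def2-SVP raises the barrier, counted from the separated molecules, by 8.0 kcal/mol, both in electronic energy in the gas phase.

Where does the step lead? The step shows a -42.2 kcal/mol reaction energy in electronic energy between the minima at the two ends of the path at B3LYP-D3(BJ)/def2-SVP in the gas phase. The path has a -41.8 kcal/mol reaction energy in electronic energy between the minima at the two ends of the path at ωB97M-V/def2-TZVP//B3LYP-D3(BJ)/def2-SVP in the gas phase.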